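Two bonds have to be made in `CC(C)(C)[N:8]=[N+:6]=[N-:9].C[C:2](CO)=[CH2:7]>>CC(C)(C)[N:8]1[N:6]=[N:9][CH2:7][C@@:2]1(C)CO`: N8-C2 and N9-C7. What about breaking? As drawn, no pair of atoms comes apart completely. C2-C7, a double bond on the left, drops to a single bond. N8-N6, also a double bond on the left, drops to a single bond. Look at what sits where: N8 carries the tert-butyl group, C2 carries a methyl and a hydroxymethyl group, and C7 is a methylene end. The product has a new ring of five atoms, made up of N8, N6, N9, C7 and C2.

The step drawn here, read from left to right, is a 1,3-dipolar cycloaddition of an azide to an alkene.

Where do the structures come from? The saddle point and the minima on both sides were optimised at B3LYP-D3(BJ)/def2-SVP in gas phase, and every other level you meet here is a single point on those structures. At the saddle point, the reacting atoms form a ring of five atoms. Two questions are open for you. How high is the barrier, and what does each level give for these same structures?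

Energies are given in electronic energy at B3LYP-D3(BJ)/def2-SVP in the gas phase and a barrier is counted from the separated molecules, unless something else is named. The calculation finds an 11.4 kcal/mol barrier at B3LYP-D3(BJ)/def2-SVP in the gas phase, in electronic energy, above the separated molecules. Now take the level that differs from the geometry's own in the dispersion term, and you have a 20.9 kcal/mol barrier at B3LYP/def2-SVP//B3LYP-D3(BJ)/def2-SVP in the gas phase, in electronic energy, above the separated molecules. Keep the dispersion term and change the basis set, and you have a 10.1 kcal/mol barrier at B3LYP-D3(BJ)/6-31G(d)//B3LYP-D3(BJ)/def2-SVP in the gas phase, in electronic energy, above the separated molecules. Back on the original basis set, a second functional gives an 11.4 kcal/mol barrier at PBE0-D3(BJ)/def2-SVP//B3LYP-D3(BJ)/def2-SVP in the gas phase, in electronic energy, above the separated molecules. A third functional on that basis set gives a 15.2 kcal/mol barrier at ωB97X-D/def2-SVP//B3LYP-D3(BJ)/def2-SVP in the gas phase, in electronic energy, above the separated molecules. The final level changes both functional and basis set, and it gives a 19.1 kcal/mol barrier at ωB97M-V/def2-TZVP//B3LYP-D3(BJ)/def2-SVP in the gas phase, in electronic energy, above the separated molecules.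

Now the two ends of the step. What lies between the relaxed molecules on each side? The geometry's own level gives a reaction energy of -26.4 kcal/mol at B3LYP-D3(BJ)/def2-SVP in the gas phase, in electronic energy, between the separate, relaxed molecules of the two sides. Taking the levels in the same order, you get a reaction energy of -15.9 kcal/mol at B3LYP/def2-SVP//B3LYP-D3(BJ)/def2-SVP in the gas phase, in electronic energy, between the separate, relaxed molecules of the two sides, and then a reaction energy of -27.8 kcal/mol at B3LYP-D3(BJ)/6-31G(d)//B3LYP-D3(BJ)/def2-SVP in the gas phase, in electronic energy, between the separate, relaxed molecules of the two sides. The second functional comes to a reaction energy of -33.9 kcal/mol at PBE0-D3(BJ)/def2-SVP//B3LYP-D3(BJ)/def2-SVP in the gas phase, in electronic energy, between the separate, relaxed molecules of the two sides, and the third to a reaction energy of -34.1 kcal/mol at ωB97X-D/def2-SVP//B3LYP-D3(BJ)/def2-SVP in the gas phase, in electronic energy, between the separate, relaxed molecules of the two sides. The final level gives a reaction energy of -29.1 kcal/mol at ωB97M-V/def2-TZVP//B3LYP-D3(BJ)/def2-SVP in the gas phase, in electronic energy, between the separate, relaxed molecules of the two sides.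

So what does each change do to the barrier? Set each level against the geometry's own, in the same order, beginning with the dispersion term. At B3LYP-D3(BJ)/def2-SVP, in electronic energy, the D3(BJ) dispersion term lowers the barrier, counted from the separated molecules, by 9.5 kcal/mol. For the basis set, in electronic energy in the gas phase, the change from B3LYP-D3(BJ)/def2-SVP to B3LYP-D3(BJ)/6-31G(d)//B3LYP-D3(BJ)/def2-SVP lowers the barrier, counted from the separated molecules, by 1.3 kcal/mol. For the second functional, in electronic energy in the gas phase, the change from B3LYP-D3(BJ)/def2-SVP to PBE0-D3(BJ)/def2-SVP//B3LYP-D3(BJ)/def2-SVP moves the barrier, counted from the separated molecules, by 0.0 kcal/mol: the two values count as about the same. For the third, in electronic energy in the gas phase, the change from B3LYP-D3(BJ)/def2-SVP to ωB97X-D/def2-SVP//B3LYP-D3(BJ)/def2-SVP raises the barrier, counted from the separated molecules, by 3.8 kcal/mol. Finally, in electronic energy in the gas phase, the change from B3LYP-D3(BJ)/def2-SVP to ωB97M-V/def2-TZVP//B3LYP-D3(BJ)/def2-SVP raises the barrier, counted from the separated molecules, by 7.7 kcal/mol.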